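The exam question: for the step `C[C@@:4]12[N:5]=[N:7][C@@H:3]([N:2]=[N:6]1)[C:10](C)=[CH:11]2>>C[c:4]1[n:5][n:7][cH:3][c:10](C)[cH:11]1.[N:2]#[N:6]`, how high is the barrier, how long are the two breaking bonds at the transition state, and where on the path does that transition state lie?

On seeing the structures, the forecaster thought that the dinitrogen bridge would detach as both of its carbon-nitrogen bonds stretched. The forecaster reasoned that the remaining ring would close into an aromatic system.

The step drawn here, read from left to right, is a retro-Diels-Alder loss of dinitrogen from the bicyclic adduct of an azine and an alkyne.

Start with the drawing. C4 and C3 are the two bridgeheads of the reactant. Three bridges of two atoms each join them: N5 and N7, N6 and N2, and C11 and C10. Each bridge carries a double bond. C4 bears a methyl group and C3 a hydrogen, while C10 bears the second methyl group and C11 a hydrogen. C4-N6 and N2-C3 are the bonds that break, so N6 and N2 leave as dinitrogen. The atoms C4, N5, N7, C3, C10 and C11 remain as the ring of the product. That ring is drawn aromatic, so C4-N5, C4-C11, C3-N7 and C3-C10 gain double-bond character, while the departing N6-N2 rises from a double to a triple bond.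

The forecaster judged the driving force to be enormous. It reasoned that a bicyclic framework was being traded for a very stable diatomic and an aromatic ring. An exchange of that size should put the transition state early, with the breaking bonds stretched only modestly. The forecaster argued that the methyl group on C4 would stabilise developing positive or radical character at that carbon slightly better than the hydrogen on C3. C4-N6 should then run a little ahead and should be somewhat longer than N2-C3 at the transition state. The forecaster reasoned that the stabilisation of the forming aromatic ring would already be felt at the transition state. Nitrogen extrusions without that gain should be fairly demanding, but this one should need a low to moderate barrier.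

Now to the computed path. The optimised saddle point has a single imaginary frequency of 419i cm-1, and the path runs in one stage. C4-N6 makes up 50% of the stretching of the two breaking bonds in the imaginary mode, and N2-C3 makes up 50% of the stretching of the two breaking bonds in the imaginary mode.

The two bonds start from C4-N6 at 1.53 Å at the reactant end of the path and N2-C3 at 1.52 Å. At the saddle point the calculation has C4-N6 at 1.70 Å at the transition state; the forecast of 2.12 Å for C4-N6 turned out 0.42 Å too long. The second bridgehead bond stands at N2-C3 at 1.68 Å; the forecast of 2.02 Å for N2-C3 turned out 0.34 Å too long. C4-N6 at the transition state, 1.70 Å, and N2-C3, 1.68 Å, are about the same.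

Next comes the bonding. The bond orders are of Wiberg's kind, in the IAO basis and the charges are IAO charges, at B3LYP-D3(BJ)/def2-SVP. The breaking bonds have a bond order of 0.69 for C4-N6 at the transition state and a bond order of 0.72 for N2-C3. Within the ring the saddle point has a bond order of 1.02 for C4-N5, a bond order of 1.05 for C3-N7 and a bond order of 1.82 for N7-N5. The departing nitrogen pair shows a bond order of 2.20 for N6-N2. C4-N6 has made 23% of its change in bond order, and N2-C3 has made 22% of its change in bond order. At the transition state, C4-N6 and N2-C3 are about equally far along, and along the path C4-N6 and N2-C3 change together. As to its place on the path, the blind forecast that the transition state would be early holds: the saddle point is early.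

The energies remain. Energies are given in electronic energy at ωB97M-V/def2-TZVP//B3LYP-D3(BJ)/def2-SVP in the gas phase and a barrier is counted from the minimum at the reactant end of the path, unless something else is named. For the overall step the calculation gives a -63.2 kcal/mol reaction energy in electronic energy between the minima at the two ends of the path at ωB97M-V/def2-TZVP//B3LYP-D3(BJ)/def2-SVP in the gas phase. The barrier in electronic energy above the minimum at the reactant end of the path in the gas phase, always with the saddle point and the minima on both sides as optimised at B3LYP-D3(BJ)/def2-SVP, comes to 1.1 kcal/mol at B3LYP-D3(BJ)/def2-SVP, 1.1 kcal/mol at B3LYP-D3(BJ)/6-31G(d), 1.7 kcal/mol at M06-2X/def2-TZVP, 2.1 kcal/mol at PBE0-D3(BJ)/def2-TZVP and 2.1 kcal/mol at ωB97M-V/def2-TZVP. The blind forecast of 20.0 kcal/mol for the barrier in electronic energy above the minimum at the reactant end of the path at ωB97M-V/def2-TZVP//B3LYP-D3(BJ)/def2-SVP in the gas phase turned out 17.9 kcal/mol too high.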